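`O=[C:3]=[CH:8]Br.C[CH:4]=[O:2]>>C[C@@H:4]1[C@@H:8](Br)[C:3](=O)[O:2]1`

`O=[C:3]=[CH:8]Br.COC[CH:4]=[O:2]>>COC[C@H:4]1[C@H:8](Br)[C:3](=O)[O:2]1`

The pair shown is made of two reactions of a single class: from left to right as drawn, a [2+2] cycloaddition of a ketene with a carbonyl compound to a beta-lactone each time.

The single change between the two reactions is the group on C4: a methyl group in the methyl member, a methoxymethyl group in the methoxymethyl member. On the left-hand side of each reaction stand two molecules: the ketene, with bromine on C8, and an aldehyde, whose carbonyl carbon is C4. On the right-hand side stands one molecule, a beta-lactone whose four-membered ring runs through C4, C8, C3 and O2. In both reactions, C8-C4 forms and C3-O2 forms. The C8-C3 double bond drops to a single bond, and the C4-O2 double bond drops to a single bond. The changed group stands directly on C4 on each side, an atom whose bonds change: the aldehyde carbon on the left, a ring carbon on the right. In the methoxymethyl member, a methylene carbon joins the group to C4, and the ether oxygen and the terminal methyl carbon lie beyond it.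

What is compared throughout is the electronic reaction energy in the gas phase; the same structures, those optimised at B3LYP-D3(BJ)/def2-SVP, are used at both levels; for both members the reaction energy is taken between the separate, relaxed molecules of the two sides, right-hand side less left-hand side; lower means further towards the negative; at 1.0 kcal/mol or less apart, two reaction energies are too close to call.

The methyl member's reaction energy at B3LYP-D3(BJ)/def2-SVP amounts to -36.0 kcal/mol, the methoxymethyl member's to -38.8 kcal/mol; the difference comes to 2.8 kcal/mol, and the lower value belongs to the methoxymethyl member.

At ωB97M-V/def2-TZVP, -36.6 kcal/mol is computed as the reaction energy of the methyl member, -39.4 kcal/mol as that of the methoxymethyl member; the difference comes to 2.8 kcal/mol, and the lower value belongs to the methoxymethyl member.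

The difference, the methoxymethyl member's reaction energy less the methyl member's, is itself a reaction energy: that of a formal exchange, the methoxymethyl member's reaction run forwards and the methyl member's run backwards.

From B3LYP-D3(BJ)/def2-SVP to ωB97M-V/def2-TZVP, -0.6 kcal/mol is the shift of the methyl member's reaction energy and -0.6 kcal/mol that of the methoxymethyl member's; the difference is -2.8 kcal/mol both times: unchanged to the tenth.

From 357 reactions of this class 461 pairs were formed and counted: a pair's difference changes by a median of 0.4 kcal/mol, against 0.8 kcal/mol for a reaction energy alone, both as sizes; in eight pairs out of ten the change is 0.9 kcal/mol or less; a lower member is named at B3LYP-D3(BJ)/def2-SVP in 393 pairs; at ωB97M-V/def2-TZVP that member stays lower in 382, gives way in none, and the call is too close in 11; this pair is part of that count.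

If a further pair from the class is to be judged, no correction is applied: the difference at B3LYP-D3(BJ)/def2-SVP is taken over at ωB97M-V/def2-TZVP, and eight times out of ten that misses by 0.9 kcal/mol or less; the lower member stays the lower in 382 of 393 pairs that can be ranked; for a single reaction energy the median shift is 0.8 kcal/mol, two times the difference's 0.4 kcal/mol or more; the counts compare one setting with the other and give no verdict on either level.

The rule holds exactly here: the difference is the same to the tenth at both settings; the ranking is the same both times: the methoxymethyl member lies lower at B3LYP-D3(BJ)/def2-SVP and at ωB97M-V/def2-TZVP.

How often such an estimate holds was counted on some computed cases of the class; for further cases it may hold less often.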